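Student: When this alkyne meets this borane, what does the transition state look like?

Tutor: Let us hold on to one pointed question: at the transition state, has the new bond to boron come further than the new bond to hydrogen? Begin with the drawing, `COC(=O)c1ccc([C:5]#[CH:3])cc1.C[BH:2]C>>COC(=O)c1ccc(/[CH:5]=[CH:3]/[B:2](C)C)cc1`. As drawn, from left to right, this step is a hydroboration of an alkyne by a free monomeric borane, boron and hydrogen adding to one side over four centres. Partner A is `[CH:3]#[C:5]c1ccc(C(=O)OC)cc1`, which bears C3 and C5, and partner B is `C[BH:2]C`, which bears B2 and H2.

Now read the structures. In partner A, C3 is the end carbon of the triple bond and still carries its own hydrogen. C5 is the inner carbon and is attached to the benzene ring, which bears the methyl ester group at the position opposite. In partner B, B2 carries two methyl groups and H2. Two bonds form and one breaks: C3-B2 forms, C5-H2 forms, and B2-H2 breaks. The product has boron on C3, and the former H2 sits on C5 beside the ring. C3-C5 is drawn triple on the left and double on the right.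

What, then, does the saddle point look like? The optimised structure has 1.82 Å for C3-B2 and 1.98 Å for C5-H2 and 1.23 Å for B2-H2 at the transition state. For scale, the path begins with B2-H2 at 1.21 Å at the reactant end of the path and finishes with C3-B2 at 1.56 Å at the product end of the path and C5-H2 at 1.10 Å.

Lengths alone are awkward to compare between different bonds, and bond orders give a common measure. The bond orders are of Wiberg's kind, in the IAO basis and the charges are IAO charges, at B3LYP-D3(BJ)/def2-SVP. On that measure, C3-B2 stands at 44% of its change in bond order at the transition state, C5-H2 stands at 8% of its change in bond order, and B2-H2 stands at 16% of its change in bond order. Here is the reply to what we asked: at the transition state, C5-H2 is less advanced than C3-B2, and the bond order of C3-B2 at the transition state, 0.49, is larger than that of C5-H2, 0.08. The three forming and breaking bonds have made 23% of their change in bond order on average at the transition state, and the transition state is early. In the calculation, the path has a single stage.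

Which partner gives electrons on the way to this point? Partner A has given up 0.25 e of charge at the transition state, and partner B has taken up 0.25 e of charge at the transition state. Boron itself shows 0.21 e on B2 at the reactant end of the path and then 0.03 e on B2 at the transition state. For the frontier orbitals, the gap from the HOMO of partner B to the LUMO of partner A at B3LYP-D3(BJ)/def2-SVP, 6.4 eV, is larger than the gap from the HOMO of partner A to the LUMO of partner B at B3LYP-D3(BJ)/def2-SVP, 6.1 eV.

Next come the energies. The setting, unless another is named: enthalpy, ωB97M-V/def2-TZVP//B3LYP-D3(BJ)/def2-SVP, the gas phase, with a barrier measured from the complex of the two partners. What does it cost to bend each partner into shape? Here, the electronic distortion energy of partner A at B3LYP-D3(BJ)/def2-SVP in the gas phase, 5.9 kcal/mol, is smaller than that of partner B, 17.1 kcal/mol. Against that cost stands an electronic interaction energy of -21.4 kcal/mol between the two distorted partners at the transition state at B3LYP-D3(BJ)/def2-SVP in the gas phase.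

How high is the climb from the complex? The calculation gives a barrier of 6.7 kcal/mol above the complex of the two partners, in enthalpy at ωB97M-V/def2-TZVP//B3LYP-D3(BJ)/def2-SVP in the gas phase. And where does the step end? Its end point comes with a -44.9 kcal/mol reaction energy between the minima at the two ends of the path, in enthalpy at ωB97M-V/def2-TZVP//B3LYP-D3(BJ)/def2-SVP in the gas phase.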